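The hydrogen member: `[CH2:3]=[N+:7]=[N-:9].COC(=O)C[C:4]#[CH:2]>>COC(=O)C[C:4]1=[CH:2][N:9]=[N:7][CH2:3]1`. The trimethylsilyl member: `C[Si](C)(C)[CH:3]=[N+:7]=[N-:9].COC(=O)C[C:4]#[CH:2]>>COC(=O)C[C:4]1=[CH:2][N:9]=[N:7][C@@H:3]1[Si](C)(C)C`. Taken from left to right as drawn, each of the two reactions is a 1,3-dipolar cycloaddition of a diazo compound to an alkyne.

A single group separates the two: the hydrogen member has a hydrogen atom on C3 where the trimethylsilyl member has a trimethylsilyl group, joined to C3 through silicon. Two molecules stand on the left-hand side of each reaction. One is the diazo compound, a chain of C3, N7 and N9 with double bonds C3-N7 and N7-N9, a formal positive charge on N7 and a formal negative charge on N9. The other is the alkyne, with a triple bond C4-C2; the terminal carbon C2 carries a hydrogen, and C4 carries a methylene group linked to the methyl ester group. One molecule stands on the right-hand side, a five-membered ring of C3, C4, C2, N9 and N7. In both members the new bonds are C3-C4 and N9-C2. C3-N7 drops to a single bond, and C4-C2, triple on the left-hand side, is a double bond on the right-hand side. The formal charges on N7 and N9 are gone. The changed group sits directly on C3, an atom whose bonds change: on the left-hand side at the carbon end of the diazo compound, on the right-hand side on the ring carbon between C4 and N7.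

At neither level is a structure relaxed again: reactants and products stand as optimised at B3LYP-D3(BJ)/def2-SVP; two reaction energies within 1.0 kcal/mol of each other are too close to call; otherwise the more negative one is named as the lower; both reaction energies are defined alike: the difference between the separate, relaxed molecules of the two sides, with the left-hand side subtracted; only the level changes; the reaction energies stay electronic and in the gas phase. Taken at B3LYP-D3(BJ)/def2-SVP, the reaction energy is -56.9 kcal/mol in the hydrogen member's case and -59.4 kcal/mol in the trimethylsilyl member's, so that the trimethylsilyl member lies 2.5 kcal/mol lower. The reaction energies at B3LYP-D3(BJ)/def2-TZVP are -51.7 kcal/mol (the hydrogen member) and -52.2 kcal/mol (the trimethylsilyl member): a difference of 0.5 kcal/mol, too close to call. The difference, the trimethylsilyl member's reaction energy less the hydrogen member's, is what a formal exchange would cost or give: the trimethylsilyl member's reaction forwards together with the hydrogen member's backwards. On going from B3LYP-D3(BJ)/def2-SVP to B3LYP-D3(BJ)/def2-TZVP the reaction energy of the hydrogen member shifts by +5.2 kcal/mol, the one of the trimethylsilyl member by +7.2 kcal/mol: the difference goes from -2.5 kcal/mol to -0.5 kcal/mol, a change of 2.0 kcal/mol. The count for this class covers 566 pairs built from 491 reactions: a pair's difference changes by a median of 0.6 kcal/mol, against 5.3 kcal/mol for a reaction energy alone, both as sizes; in eight pairs out of ten the change is 1.2 kcal/mol or less; a lower member can be named at B3LYP-D3(BJ)/def2-SVP in 448 pairs: at B3LYP-D3(BJ)/def2-TZVP the same member is lower in 390, the other in 3, and the call is too close in 55; this pair was itself counted for the class. If a further pair from the class is to be judged, the difference at B3LYP-D3(BJ)/def2-TZVP can be put equal to the one at B3LYP-D3(BJ)/def2-SVP, a rule that is off by 1.2 kcal/mol or less eight times out of ten; in 390 of the 448 ranked pairs the lower member stays the same; a difference changes by 0.6 kcal/mol in the median, a reaction energy on its own shifts by 5.3 kcal/mol: at least twice as much; the counts compare one setting with the other and give no verdict on either level. Held against that rule, this pair's difference changes by 2.0 kcal/mol, outside the rule's 1.2 kcal/mol; the ranking that can be given at B3LYP-D3(BJ)/def2-SVP, with the trimethylsilyl member lower, is too close to call at B3LYP-D3(BJ)/def2-TZVP.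

How often such an estimate holds was counted on some computed cases of the class; for further cases it may hold less often.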